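`CC[C:7](=[O:2])/[C:6](C)=[C:3](/C)[O:5][SiH:8](C)C`

One bond to make, O2-Si8, and one to break, O5-Si8, in this reaction: `CC[C:7](=[O:2])/[C:6](C)=[C:3](/C)[O:5][SiH:8](C)C>>CC/[C:7]([O:2][SiH:8](C)C)=[C:6](\C)[C:3](C)=[O:5]`. As drawn, from left to right, this step is a 1,5-shift of a silyl group between the two oxygens of a silyl enol ether of a 1,3-dicarbonyl compound.

Start with the reactant, `CC[C:7](=[O:2])/[C:6](C)=[C:3](/C)[O:5][SiH:8](C)C`, and walk the chain from its carbonyl end. C7 is a ketone carbon: it bears an ethyl group, holds O2 by a double bond, and is joined to C6 by a single bond. C6 bears a methyl group and carries the double bond to C3. C3 bears a second methyl group and O5, and O5 is the ether oxygen that links to Si8. Si8 bears one hydrogen and two methyl groups, and all three stay on silicon in the product. As drawn, the C6-C3 double bond has C7 and O5 on the same side. So O2, C7, C6, C3 and O5 make one open chain, with a carbonyl oxygen at one end and a silylated oxygen at the other. Neither molecule holds a ring as drawn.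

Along that chain, four bonds change order in the same step. C7-C6 rises to a double bond and C3-O5 rises to a double bond, while O2-C7 drops to a single bond and C6-C3 drops to a single bond. The carbon skeleton stays intact: no carbon-carbon bond forms or breaks. In the product, `CC/[C:7]([O:2][SiH:8](C)C)=[C:6](\C)[C:3](C)=[O:5]`, O2 now bears the dimethylsilyl group, C3 is a ketone carbon bearing its methyl group, and the new C7-C6 double bond has O2 and C3 on the same side as drawn.

Counted from the reactant at its lowest located minimum: electronic energies, gas phase, geometries from B3LYP-D3(BJ)/def2-SVP throughout.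

-1.2 kcal/mol: by so much this step's barrier moves from M06-2X/def2-TZVP, 6.9 kcal/mol, to ωB97M-V/def2-TZVP, 5.7 kcal/mol.

Among the 49 steps of its class computed alike the median move is -1.4 kcal/mol; between -1.9 kcal/mol and -0.8 kcal/mol lie eight of ten: this step lies inside that span.

Add the class's median to a barrier at M06-2X/def2-TZVP: in eight of ten or more of these steps the sum lay within 0.6 kcal/mol of the barrier at ωB97M-V/def2-TZVP; on a next step of the class allow for as much.

Held against this step: the sum, 5.5 kcal/mol, lies 0.2 kcal/mol from the barrier at ωB97M-V/def2-TZVP, 5.7 kcal/mol: inside the allowance.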